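`C[C:5](C)=[CH2:7].C=[C:3]1N(C)[C:1]1=O`

Two methyl groups on C5, a carbonyl oxygen on C1 and a methylene group double-bonded to C3: that is what the drawing `C[C:5](C)=[CH2:7].C=[C:3]1N(C)[C:1]1=O>>C=[C:3]1N(C)[C:1](=O)[CH2:7][C:5]1(C)C` puts at the reacting atoms. The class of this step gathers steps that start from two molecules, drawn from a public data set and recomputed at one level, in each of which, as here, two carbon-carbon bonds form, a carbon-carbon bond breaks and a carbon-carbon double bond becomes a single bond. In the steps of one class the same bonds change and the same ones share an atom; the members have at most 10 non-hydrogen atoms.

The alkene `[CH2:7]=[C:5](C)C` has four carbons: C7 is its methylene end with two hydrogens, and C5, across the double bond from it, carries both methyl groups. The other molecule, `C=[C:3]1[C:1](=O)N1C`, is a three-membered ring made of C1, C3 and one nitrogen. C1 is a carbonyl carbon, C3 carries its methylene group outside the ring, and the nitrogen carries a methyl group. C1 and C3 are bonded directly to each other, and C1-C3 is the ring bond that breaks. C5-C3 forms, joining the carbon with the two methyl groups to the ring carbon with the methylene group. C7-C1 forms, joining the methylene end of the alkene to the carbonyl carbon. C5-C7 drops to a single bond. At the saddle point, C1, C3, C5 and C7 form a ring of four atoms.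

What is new in the product `C=[C:3]1N(C)[C:1](=O)[CH2:7][C:5]1(C)C` is a five-membered ring, with the two alkene carbons built in between C1 and C3. C5 now has four carbon neighbours, and C7 is a ring methylene next to the carbonyl carbon.

Both barriers count from the separated molecules, at B3LYP-D3(BJ)/def2-SVP in the gas phase, with geometries and harmonic frequencies of that level; in this class two molecules meet at the saddle point. At absolute zero the vibrations still hold energy, the zero-point energy; its change up to the saddle point corrects the electronic barrier. This step's barrier: 34.8 kcal/mol in electronic energy, 35.3 kcal/mol with zero-point energy; the correction is +0.5 kcal/mol. 186 steps of the class are counted: their median correction is +0.9 kcal/mol, and four of five run from +0.1 kcal/mol to +1.5 kcal/mol; this step's correction lies inside that range. An estimate for a further step of the class: its electronic barrier and 0.9 kcal/mol on top, give or take 0.8 kcal/mol; at least four counted steps in five bear that out. Checked on this step itself: 35.7 kcal/mol from the rule, 35.3 kcal/mol from the calculation, a distance of 0.4 kcal/mol, inside the margin.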